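The forecaster had the two drawn molecules, the drawn product, the list of bonds that change and the name of the method. It had no energy, no optimised geometry and no bond order to lean on.

What the drawings show is plain enough. Partner A is `C[C:1](N)=[O:3]`, which bears C1 and O3, and partner B is `[CH:9]#[C:5]O`, which bears C5 and C9. In partner A the carbon C1 carries a methyl group and an amino group and is double-bonded to O3. In partner B the carbon C5 carries a hydroxyl group and is triple-bonded to C9, which has one hydrogen. In the product `C[C:1]1(N)[CH:9]=[C:5](O)[O:3]1` these four atoms make up a four-membered ring. C1-C9 forms and O3-C5 forms. C1-O3 drops to a single bond, and the triple bond of partner B is drawn as a double bond in the ring.

From the structures one would expect the two new bonds to be made unevenly, and the forecaster reasoned that a balanced face-to-face meeting of two pi bonds is disfavoured. The forecaster argued that the hydroxyl group pushes electron density toward C9, so that C9 should be the attacking end. It reasoned that C1 is the carbon open to attack, although the amino group was thought to blunt it. The forecaster concluded that C1-C9 should be at a usual forming carbon-carbon distance at the transition state, while O3-C5 should still be the longer contact. The barrier was expected to be high, since the forecaster judged the amide carbonyl a reluctant partner and the small ring costly to close. With one bond advanced and the other only beginning, the transition state should in the forecaster's view lie midway along the path.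

Now to the optimised saddle point, where the reacting atoms form a ring of four atoms. The carbon-carbon contact comes out as C1-C9 measuring 2.62 Å at the transition state. The forecast of 2.05 Å for C1-C9 is 0.57 Å shorter than the calculated value. For the carbon-oxygen contact the geometry has O3-C5 measuring 1.58 Å. On this second distance, the forecast of 2.45 Å for O3-C5 is 0.87 Å longer than the calculated value.

For the energy a convention is needed: barriers are counted from the separated molecules; unless something else is named they are given in electronic energy, in the gas phase, at B3LYP-D3(BJ)/def2-SVP. With the same geometries and other functionals the calculation finds a 41.2 kcal/mol barrier in electronic energy above the separated molecules at M06-2X/def2-TZVP//B3LYP-D3(BJ)/def2-SVP in the gas phase. A further check yields a 38.8 kcal/mol barrier in electronic energy above the separated molecules at ωB97M-V/def2-TZVP//B3LYP-D3(BJ)/def2-SVP in the gas phase. Splitting the climb into its parts, the 6.3 kcal/mol of electronic energy to distort partner A, the 50.2 kcal/mol of electronic energy to distort partner B and the electronic interaction energy of -18.3 kcal/mol between them add up to the barrier of 38.2 kcal/mol in electronic energy above the separated molecules at B3LYP-D3(BJ)/def2-SVP in the gas phase. As to the height of the climb, the blind forecast of 35.0 kcal/mol for the barrier in electronic energy above the separated molecules at B3LYP-D3(BJ)/def2-SVP in the gas phase lies 3.2 kcal/mol under the calculated value.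

What remains is how far along the path the saddle point lies. Here by bond order is meant the Wiberg bond order in the IAO basis, by charge the IAO charge. By that count C1-C9 has covered 9% of the way to its product bond order at the transition state, and O3-C5 has covered 58% of the way to its product bond order. Over both, the two forming bonds have made 34% of their change in bond order on average. Regarding its place on the path: the blind forecast that the transition state would be central does not hold: the transition state is early.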